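`CC(=O)[N-:2]/[N+:9](C)=[N:6]/C(F)(F)F.C[CH:1]=[CH2:5]>>CC(=O)[N:2]1[N:9](C)[N:6](C(F)(F)F)[C@@H:1](C)[CH2:5]1`

`CC(=O)[N-:2]/[N+:9](C)=[N:6]/C1CC1.C[CH:1]=[CH2:5]>>CC(=O)[N:2]1[N:9](C)[N:6](C2CC2)[C@@H:1](C)[CH2:5]1`

The pair shown is made of two reactions of a single class: each time, from left to right as drawn, a 1,3-dipolar cycloaddition of an azimine to an alkene.

Both reactions start from the same alkene and from the same chain of three nitrogens, N2, N9 and N6. Each left-hand side holds two separate molecules. In the alkene, C1 and C5 are joined by a double bond, with a methyl group on C1 and C5 as a methylene end. In the azimine, N2 bears an acetyl group and a formal negative charge, while N9 bears a methyl group and a formal positive charge and is double-bonded to N6. Each right-hand side is one neutral molecule with a saturated ring of five atoms, running N2, N9, N6, C1, C5. Two bonds form in both reactions, N6-C1 and N2-C5, and they close that ring. No pair of atoms is parted: C1-C5 drops to a single bond, N6-N9 drops to a single bond, and the formal charges are gone. The one group that differs sits on N6: a trifluoromethyl group in the trifluoromethyl member, a cyclopropyl group in the cyclopropyl member. On both sides of each reaction it stands directly on an atom whose bonds change: on the left on the chain end N6, on the right on the ring nitrogen N6, between N9 and C1.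

The four reaction energies are electronic energies, computed for the gas phase; right-hand side less left-hand side, taken between the separate, relaxed molecules of the two sides: that is either member's reaction energy; which member has the lower, that is the more negative, reaction energy is said only for differences above 1.0 kcal/mol; reactants and products keep the structures optimised at B3LYP-D3(BJ)/def2-SVP, at whichever level their energy is computed. At B3LYP-D3(BJ)/def2-SVP the reaction energy of the trifluoromethyl member is -53.8 kcal/mol and that of the cyclopropyl member -47.6 kcal/mol, so that the trifluoromethyl member lies 6.2 kcal/mol lower. At ωB97M-V/def2-TZVP, -54.9 kcal/mol is computed as the reaction energy of the trifluoromethyl member, -50.7 kcal/mol as that of the cyclopropyl member; the trifluoromethyl member's reaction energy is the lower of the two, by 4.2 kcal/mol. On paper, the cyclopropyl member's reaction forwards and the trifluoromethyl member's backwards add up to an exchange, whose energy is the cyclopropyl member's reaction energy less the trifluoromethyl member's. The shifts from B3LYP-D3(BJ)/def2-SVP to ωB97M-V/def2-TZVP are -1.1 kcal/mol (the trifluoromethyl member) and -3.1 kcal/mol (the cyclopropyl member); the difference between the two changes by 2.0 kcal/mol, from +6.2 kcal/mol to +4.2 kcal/mol. For this class the count runs over 300 pairs, which draw on 222 reactions: signs aside, the median is 1.4 kcal/mol for a reaction energy's shift and 0.8 kcal/mol for a difference's change, and 1.4 kcal/mol bounds the change in eight pairs out of ten; for the 235 pairs that can be ranked at B3LYP-D3(BJ)/def2-SVP, the ranking at ωB97M-V/def2-TZVP is the same in 214, reversed in none and too close to call in 21; the pairs counted for the class include this pair. On a further pair from this class, estimate the difference at ωB97M-V/def2-TZVP by the one at B3LYP-D3(BJ)/def2-SVP; eight times out of ten the two lie within 1.4 kcal/mol; of the 235 ranked pairs the ranking survives in 214; single reaction energies are shifted more, but less than twice as much: 1.4 kcal/mol against 0.8 kcal/mol in the median; what is measured is the change of level, not the error of either level. Held against that rule, this pair's difference changes by 2.0 kcal/mol, outside the rule's 1.4 kcal/mol; the trifluoromethyl member stays the lower member, at B3LYP-D3(BJ)/def2-SVP and at ωB97M-V/def2-TZVP.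

How often such an estimate holds was counted on some computed cases of the class; for further cases it may hold less often.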